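How far has the path come at the saddle point of `CO[c:2]1[cH:1][cH:3]oc(=O)[cH:7]1.C[C:5]#[C:4]Br>>CO[C:2]1=[CH:1][C@H:3]2OC(=O)[C@@H:7]1[C:5](C)=[C:4]2Br`?

Two bonds have to be made, C7-C5 and C3-C4, and four others change their order: C2-C1, C7-C2, C1-C3 and C5-C4. The step drawn here, read from left to right, is a Diels-Alder reaction of a 2-pyrone with an alkyne.

Take the two molecules in turn, and begin with the pyrone, `CO[c:2]1[cH:1][cH:3]oc(=O)[cH:7]1`. It is a six-membered ring of five carbons and one oxygen. Walk round it from the methoxy group. C2 carries that group and is bonded to C1 and to C7. C1 is bonded to C3, and C3 is bonded to the ring oxygen. C7 is bonded to the ring's carbonyl carbon, and that carbon closes the ring through the same oxygen. C1, C3 and C7 each carry one hydrogen. The four carbons C7, C2, C1 and C3 make up the diene of this step, with C7 and C3 as its two ends. So one end, C3, stands next to the ring oxygen. The other end, C7, stands between the carbonyl carbon and the methoxy-bearing C2.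

The alkyne is `C[C:5]#[C:4]Br`. C5 carries a methyl group, C4 carries a bromine atom, and C5-C4 is the triple bond.

Now pair the ends. C7 meets the methyl-bearing C5, and C3 meets the bromine-bearing C4. The product is `CO[C:2]1=[CH:1][C@H:3]2OC(=O)[C@@H:7]1[C:5](C)=[C:4]2Br`, and it holds every atom of both molecules. C7-C5 and C3-C4 are its new bonds. C2-C1 rises to a double bond, and C2 keeps the methoxy group. C7-C2 and C1-C3 each drop to a single bond. C5-C4 goes from a triple bond to a double bond, with the methyl group and the bromine atom still in place. A new six-membered ring of C7, C2, C1, C3, C4 and C5 closes, and the ring oxygen and the carbonyl carbon remain as a bridge between C3 and C7. C3 and C7 each keep their hydrogen and now have four neighbours.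

At B3LYP-D3(BJ)/def2-SVP in the gas phase: electronic energies, counted from the complex of the two partners; a bond's progress is the share made of its change in Wiberg bond order between the path's two ends. The barrier comes to 27.8 kcal/mol, the reaction energy to -34.0 kcal/mol. The saddle point has C7-C5 at 2.38 Å (bond order 0.26) and C3-C4 at 2.17 Å (bond order 0.35). On the mean the two forming bonds have come 31% of their way at the saddle point; the 157 steps of its class computed alike show a median of 33%, eight of ten between 31% and 35%: this step lies at the lower edge of that span, within a point of its end. These steps split at their median reaction energy, -31.9 kcal/mol: the more downhill half has its saddle points at a median of 32%, the other half at 34%: in this class the bonds have come less far at the saddle points of the more downhill steps; this step is of the more downhill half. Three classes computed alike, in the order of their median reaction energies, each with that median and with the median of how far the bonds have come at its saddle points: 69 steps of the kind a 1,3-dipolar cycloaddition of a nitrile ylide to an alkyne: -89.7 kcal/mol, 17%; this step's own class, 157 steps: -31.9 kcal/mol, 33%; 83 steps of the kind a loss of dihydrogen from a cyclohexa-1,4-diene to an arene: -2.6 kcal/mol, 48%. On a next step of this step's class allow for 2 points to either side of the class's median: eight of ten or more of its steps lie within that; less far the more downhill that next step is.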